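`CO[c:2]1[cH:3][cH:4]o[cH:5]1.COC(=O)[CH:7]=[O:8]>>COC(=O)[C@@H:7]1[C@@H:5]2O[C@@H:4]([CH:3]=[C:2]2OC)[O:8]1` joins a furan that bears a methoxy group on a ring carbon to the aldehyde group of a glyoxylate methyl ester. Of the two new bonds, the one from a furan carbon to the aldehyde carbon and the one from a furan carbon to the aldehyde oxygen, which has come furthest at the transition state? As drawn, C5-C7 forms and C4-O8 forms, and an oxygen-bridged bicycle results. In the calculation at the reactant end of the path the two partners lie side by side in one complex.

Bond by bond, the Wiberg order (IAO basis, at B3LYP-D3(BJ)/def2-SVP) at the reactant end of the path, then at the transition state, then at the product end: C5-C7 0.04, 0.62, 0.92; C4-O8 0.01, 0.37, 0.89; C2-C3 1.22, 1.50, 1.75; C5-C2 1.49, 1.11, 0.97; C3-C4 1.62, 1.28, 1.00; C7-O8 1.91, 1.33, 0.98.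

The aldehyde carbon C7, which also holds the ester group, meets C5, the furan carbon between the ring oxygen and the methoxy-bearing carbon; of the bonds that form or break, C5-C7, which forms, has come furthest at the transition state, 66% of its change in bond order, and C4-O8, which forms, least, 41%. Over the bonds that form or break (C5-C7 and C4-O8), and not over those that only change their order, the synchronicity at the transition state comes to 0.77; at 1 all of them would have gone through the same share of their change in bond order.

Again reactant end, transition state, product end of the path: the labelled atoms' IAO charges, at B3LYP-D3(BJ)/def2-SVP, in e: C5 -0.09, 0.00, 0.05; C2 0.16, 0.22, 0.19; C3 -0.23, -0.23, -0.25; C4 0.05, 0.19, 0.26; C7 0.21, 0.08, 0.03; O8 -0.34, -0.50, -0.41.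

O8 is the aldehyde oxygen, drawn with a double bond to C7 in the glyoxylate and as a ring ether oxygen in the bicycle, and on the way to the transition state O8 has become more negative by 0.16 e: the largest such shift among the labelled atoms. C4 is the furan carbon next to the ring oxygen on the side remote from the methoxy group, and in the product it stands between two oxygen atoms; on the way to the transition state C4 has become more positive by 0.14 e: the largest such shift among the labelled atoms. Added up over the changing bonds that end at one atom, the Wiberg orders at the reactant end of the path, at the transition state and at the product end come to: O8 (C4-O8 and C7-O8): 1.92, 1.70, 1.87, lowest at the transition state; C4 (C4-O8 and C3-C4): 1.63, 1.65, 1.89, at the transition state neither lowest nor highest by as much as 0.10.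

For the exo approach, with the reacting atoms in a ring of six at the transition state, the computed step has a barrier in electronic energy above the separated molecules at ωB97M-V/def2-TZVP//B3LYP-D3(BJ)/def2-SVP in the gas phase that comes to 13.0 kcal/mol.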